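The question is how high the barrier of the reaction below is, and how long the bonds that form and break at the acetyl carbon are at the transition state.

The drawn reaction is `C=C1C2=C(C(=O)N1OC)[C@@H](F)[C@@](C)([OH:5])[C@H](CCCCC)O2.CN(C)c1cc[n+:9]([C:2](C)=O)cc1.C[C:7](=O)[O-:6]>>C=C1C2=C(C(=O)N1OC)[C@@H](F)[C@@](C)([O:5][C:2](C)=O)[C@H](CCCCC)O2.C[C:7](=O)[OH:6].CN(C)c1cc[n:9]cc1`. In the reactants, O5 belongs to the hydroxyl group of the substrate and carries H5. Its ring carbon also bears a methyl group and lies between the ring carbon with the fluorine and the ring carbon with the pentyl chain. C2 is the acetyl carbon, bonded to the ring nitrogen N9 of the acetyl dimethylaminopyridinium, which carries the positive charge. O6 is the negative oxygen of the acetate. In the products, O5 is bonded to C2, the former H5 sits on O6, and N9 is the nitrogen of a neutral pyridine. So O5-C2 and H5-O6 form, while C2-N9 and O5-H5 break. The drawing shows an acyl transfer from an acyl pyridinium ion to an alcohol, with a carboxylate taking the proton.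

The forecaster saw the drawings, the changing bonds, the method and what was asked, but no number. The forecaster reasoned that charge would not be separated in this step, and that the step should be intrinsically easy. It expected the cost to come from pulling the acetate partly away from the cationic centre, from bending the acyl unit out of its planar form and from bringing the tertiary oxygen up to C2. The forecaster reasoned that the methyl group and the two ring carbons beside O5 would make the barrier higher than for a primary alcohol. The forecaster reasoned that the pyridine would be an excellent leaving group, and that its long, weak bond to C2 should stretch noticeably. It expected O5-C2 to be fairly advanced at the transition state, because the alkoxide-like oxygen should be a strong nucleophile.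

The source of the energies and structures is a neural network potential, OrbMol v2. The potential approximates ωB97M-V with def2-TZVPD. A small network taught on similar steps at the potential's target DFT level corrected the electronic energies. For the energies, the zero is the reactant-side minimum, in gas-phase electronic energy; in that minimum the molecules form a single complex. The calculation yields an activation barrier of 8.8 kcal/mol. The blind guess of 11.0 kcal/mol for the barrier proved 2.2 kcal/mol too high. For the step as a whole there is an energy change of -10.1 kcal/mol from the first minimum to the last, where the products lie together as one complex. One arrangement and conformer of the partners was followed, and a lower one is not ruled out.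

Now the proton. On the alcohol side, the optimised structures have an O5-H5 distance of 1.01 Å at the start of the path and O5-H5 measuring 1.52 Å at the transition state. On the acetate side, they have H5-O6 of length 1.03 Å at the saddle and H5-O6 measuring 0.97 Å at the product end. GFN2-xTB supplied the bond orders, of Wiberg's kind. In those terms the proton's two bonds show a bond order of 0.14 for O5-H5 at the transition state and a bond order of 0.70 for H5-O6. The acetate oxygen's bond to its carbon shows a bond order of 1.20 for C7-O6.

The leaving nitrogen is the next subject, with a bond order of 0.84 for C2-N9. Its distance to the acetyl carbon appears as C2-N9 measuring 1.45 Å at the start of the path and C2-N9 measuring 1.52 Å in the transition state. The forecast of 1.95 Å for C2-N9 turned out 0.43 Å too long.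

The remaining question is the new bond on the acetyl carbon, which shows a bond order of 0.33 for O5-C2. The computed distances are O5-C2 measuring 1.36 Å at the path's end and O5-C2 measuring 1.99 Å at the saddle point. The forecast of 1.75 Å for O5-C2 lay 0.24 Å too short. Zero-point energy is not part of the electronic energies, while a hydrogen moves in this step. The path ends with the pyridine off the carbon, and a shallow adduct in between cannot be ruled out at the reference level.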